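The forecaster could see the two drawn structures, the list of bonds that change, and the method to be applied; it could see no energy, no length and no bond order of the computed path. The reactant is `C=[C:4](/[C:1](C)=[N:6]\[C-:2]=[NH2+])[CH3:8]` and the product is `C=[C:4]=[C:1](C)/[N:6]=[C:2](/N)[CH3:8]`. As drawn, the methyl carbon C8 is attached to C4 in the reactant and to C2 in the product. C4 is joined to C1, C1 to N6, and N6 to C2, which carries a formal negative charge next to a positively charged nitrogen. C8-C4 breaks and C8-C2 forms. In the drawn product C4 stands in the middle of two cumulated double bonds, and C2 bears the amino group, the methyl group and a double bond to N6.

From these structures the forecaster reasoned that C2 acts as a carbene-like carbon carrying an electron pair. It pictured this carbon attacking the methyl group while the bond to C4 gives way, and it expected C8 to bridge the two termini at the saddle point. The forecaster argued that a methyl group should migrate poorly, since it has neither a lone pair nor a pi bond to support the bridging position. The migrating carbon would then have to pass through an arrangement with two long partial bonds. The forecaster thought that the two nitrogen atoms on C2 would make the attack on the methyl group harder still. Against this the forecaster assumed a large driving force, because a carbene-like species should lie above a neutral closed-shell product. On the geometry, the forecaster expected both partial bonds to be long and close to equal, with C8-C4 guessed to be a little shorter than C8-C2. The forecaster reasoned that the driving force would pull the saddle toward the reactant side, but that the cyclic arrangement of the reacting atoms would keep it central.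

The geometry of the optimised saddle point comes first. The forming bond appears as C8-C2 at 2.05 Å at the transition state, against C8-C2 at 1.51 Å at the product end of the path. The blind forecast of 2.15 Å for C8-C2 at the transition state came out 0.10 Å too long, which counts as a hit. The breaking bond starts as C8-C4 at 1.51 Å at the reactant end of the path, and the saddle point has C8-C4 at 2.04 Å at the transition state. For this second distance, the forecast of 2.05 Å for C8-C4 came out 0.01 Å too long, which counts as a hit.

How far the electronic reorganisation has come is a separate question from the distances. A convention is needed for it: bond orders are Wiberg bond orders in the IAO basis and charges are IAO charges, at B3LYP-D3(BJ)/def2-SVP. At the saddle point the calculation finds a bond order of 0.46 for C8-C2 at the transition state and a bond order of 0.49 for C8-C4. The connecting chain shows a bond order of 1.38 for C1-C4 and a bond order of 1.32 for C1-N6. Expressed as progress, on average the two forming and breaking bonds stand at 49% of their change in bond order. As to the position of the saddle along the path, the blind forecast that the transition state would be central holds: this is a central transition state.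

The energies remain. Throughout, the level is ωB97M-V/def2-TZVP//B3LYP-D3(BJ)/def2-SVP in the gas phase and the energies are given in electronic energy, unless something else is named; a barrier is counted from the minimum at the reactant end of the path. The two minima are separated by a reaction energy of -12.2 kcal/mol in electronic energy between the minima at the two ends of the path at ωB97M-V/def2-TZVP//B3LYP-D3(BJ)/def2-SVP in the gas phase. The climb to the saddle point comes out as a 63.2 kcal/mol barrier in electronic energy above the minimum at the reactant end of the path at ωB97M-V/def2-TZVP//B3LYP-D3(BJ)/def2-SVP in the gas phase. The blind forecast of 33.0 kcal/mol for the barrier in electronic energy above the minimum at the reactant end of the path at ωB97M-V/def2-TZVP//B3LYP-D3(BJ)/def2-SVP in the gas phase came out 30.2 kcal/mol too low.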